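`Br[C:3]#[N+:1][O-:4].C[C:9](C)=[N:7]CC#N`

A bromine atom sits on C3 of `Br[C:3]#[N+:1][O-:4]`, and that carbon is drawn with a triple bond to N1, which bears a formal positive charge and is bonded to O4, which bears a formal negative charge. In `C[C:9](C)=[N:7]CC#N` the carbon C9 of the carbon-nitrogen double bond bears two methyl groups and no hydrogen, while N7 at the other end of that double bond bears a methylene group, and the carbon of this methylene holds a cyano group. The step as drawn is `Br[C:3]#[N+:1][O-:4].C[C:9](C)=[N:7]CC#N>>C[C:9]1(C)[O:4][N:1]=[C:3](Br)[N:7]1CC#N`. As drawn, from left to right, this step is a 1,3-dipolar cycloaddition of a nitrile oxide to an imine.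

C3 and O4 are the two atoms of the nitrile oxide that take up new bonds, and N7 and C9 are the two atoms of the imine that do so. The bond C3-N7 forms between the carbon that bears bromine and the imine nitrogen, and the bond O4-C9 forms between the oxygen and the carbon that bears the two methyl groups. C3-N1 drops to a double bond, and N7-C9 drops to a single bond. O4-N1 is drawn as a single bond on both sides of the arrow. At the saddle point the reacting atoms form a ring of five atoms. The product `C[C:9]1(C)[O:4][N:1]=[C:3](Br)[N:7]1CC#N` holds a new ring of two carbons, two nitrogens and one oxygen, and it carries no formal charges. In it C3 bears bromine and N7 bears the methylene group and two ring carbons, while C9 bears O4 and the two methyl groups.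

Barriers from the separated molecules, in electronic energy, in the gas phase, on geometries optimised at B3LYP-D3(BJ)/def2-SVP. From M06-2X/def2-TZVP to ωB97M-V/def2-TZVP this step's barrier goes from 12.2 kcal/mol to 9.3 kcal/mol: by -2.9 kcal/mol. Eight of ten of the 66 steps of its class computed alike show a move between -3.3 kcal/mol and -1.7 kcal/mol, with a median of -2.7 kcal/mol: this step lies inside that span. The barrier at M06-2X/def2-TZVP with the class's median added came within 1.0 kcal/mol of the barrier at ωB97M-V/def2-TZVP in eight of ten or more of these steps: allow for as much on a next step of the class. This step's own sum, 9.5 kcal/mol, misses its barrier at ωB97M-V/def2-TZVP by 0.2 kcal/mol: within the allowance; taken as it is, the barrier at M06-2X/def2-TZVP misses that at ωB97M-V/def2-TZVP by 2.9 kcal/mol; this step is itself among the 66 steps counted.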